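Which groups sit on the reacting atoms in `CS[C:8](=[S:6])[O:3][C@@:9]1(C2CCC2)CC[CH2:1]1>>CS[C:8]([SH:6])=[O:3].C1CC([C:9]2=[CH:1]CC2)C1`? C9 belongs to a four-membered ring and also carries O3 and a cyclobutyl group, a second four-membered ring joined to C9 through a single bond. O3 links C9 to the thiocarbonyl carbon C8, which also bears a methylsulfanyl group and the double-bonded S6. C1, the ring neighbour of C9, is a methylene carbon and holds H1.

The step drawn here, read from left to right, is a Chugaev elimination.

What stands on each side? The left side holds one molecule, `CS[C:8](=[S:6])[O:3][C:9]1(C2CCC2)CC[CH2:1]1`. The right side holds two: `CS[C:8](=[O:3])[SH:6]`, in which C8 carries the methylsulfanyl group, a double bond to O3, and S6 with the former H1 on it; and `[CH:1]1=[C:9](C2CCC2)CC1`, a cyclobutene with the cyclobutyl group on C9. On the right, S6 is a thiol sulfur and O3 a carbonyl oxygen.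

Which bonds are new and which are gone? H1 passes from C1 to S6: H1-S6 forms and H1-C1 breaks. C9-O3 breaks as well. C1-C9 rises to a double bond, with both of its carbons in the four-membered ring. O3-C8 rises to a double bond, and C8-S6 drops to a single bond.

The geometries come from B3LYP-D3(BJ)/def2-SVP and stay the same at both levels; electronic energies in the gas phase are used throughout; reaction energies are differences between the separate, relaxed molecules of the two sides. At B3LYP-D3(BJ)/def2-SVP this step's reaction energy is 19.0 kcal/mol; at ωB97M-V/def2-TZVP it is 17.5 kcal/mol; that is a shift of -1.5 kcal/mol. In this class, with 148 steps counted, the median shift is -2.2 kcal/mol and eight of ten fall between -3.2 kcal/mol and -0.7 kcal/mol; this step, one of those counted, lies inside that span. Given a further step of the class, its reaction energy at B3LYP-D3(BJ)/def2-SVP less 2.2 kcal/mol stands for the one at ωB97M-V/def2-TZVP, give or take 1.5 kcal/mol (how far the span above reaches from its median); it is the shift's spread that the margin measures: how near either level comes to the true value is another matter. Worked on this step, 19.0 kcal/mol less 2.2 kcal/mol makes 16.8 kcal/mol, where ωB97M-V/def2-TZVP gives 17.5 kcal/mol; 0.7 kcal/mol apart, inside the margin.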